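The question is which bonds change when the two molecules below react, and how high the barrier of the step is. The reaction as drawn is `CS(=O)(=O)[C:6]([CH:1]=[CH2:4])=[CH2:5].O=C[C:8](Cl)=[CH2:3]>>CS(=O)(=O)[C:6]1=[CH:1][CH2:4][C@@:8](Cl)(C=O)[CH2:3][CH2:5]1`, with a methylsulfonyl group on C6, and with a chlorine atom and a formyl group on C8. As drawn, from left to right, this step is a Diels-Alder reaction.

The molecule `[CH2:4]=[CH:1][C:6](=[CH2:5])S(C)(=O)=O` is the diene. Its double bonds are C4-C1 and C6-C5, and the single bond C1-C6 joins them. C4 and C5 are the two methylene ends of the chain, C1 bears one hydrogen, and C6 bears no hydrogen: its third neighbour is the sulfur of the sulfonyl group, which also carries two oxygen atoms and a methyl group.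

The molecule `[CH2:3]=[C:8](Cl)C=O` has one carbon-carbon double bond, C8-C3, next to its aldehyde group. C3 is a methylene end. C8 bears no hydrogen: its other two neighbours are the chlorine atom and the formyl carbon.

Two bonds form. C4-C8 forms between a methylene end of the diene and the carbon bearing chlorine. C5-C3 forms between two methylene ends. C1-C6 rises to a double bond. C4-C1 drops to a single bond, C6-C5 drops to a single bond, and C8-C3 drops to a single bond. Nothing leaves: every atom of both molecules stands in the product.

New in the product `CS(=O)(=O)[C:6]1=[CH:1][CH2:4][C@@:8](Cl)(C=O)[CH2:3][CH2:5]1` is a six-membered carbon ring, closed by C4-C8 and C5-C3. C6 keeps the methylsulfonyl group on the ring's one double bond, and C8, now a stereocentre, bears the chlorine atom and the formyl group.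

Geometries from B3LYP-D3(BJ)/def2-SVP; on them electronic energies in the gas phase, barriers from the separated molecules. The transition state computed for this step is the exo one. The barrier of this step: 12.8 kcal/mol at M06-2X/def2-TZVP; 14.2 kcal/mol at ωB97M-V/def2-TZVP; the move, +1.4 kcal/mol. Eight of ten of the 3,831 steps of its class computed alike show a move between -0.2 kcal/mol and +1.2 kcal/mol, with a median of +0.7 kcal/mol: this step lies over the upper end of that span. In eight of ten or more of these steps the class's median, added to the barrier at M06-2X/def2-TZVP, gave the barrier at ωB97M-V/def2-TZVP to within 0.9 kcal/mol: on a next step of the class computed alike allow for that much. This step's own sum, 13.5 kcal/mol, misses its barrier at ωB97M-V/def2-TZVP by 0.7 kcal/mol: within the allowance.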